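`CCC[C:7]1=[C:10](C#N)[C:3](=[O:5])[C:2](=[O:9])[O:1]1>>CCC[C:7]([C:10](C#N)=[C:3]=[O:5])=[O:1].[C-:2]#[O+:9]`

`CC(C)O[C:7]1=[C:10](C#N)[C:3](=[O:5])[C:2](=[O:9])[O:1]1>>CC(C)O[C:7]([C:10](C#N)=[C:3]=[O:5])=[O:1].[C-:2]#[O+:9]`

Taken from left to right as drawn, each of the two reactions is a loss of carbon monoxide from a furan-2,3-dione to an alpha-oxoketene.

One group separates the two reactions: the propyl member has a propyl group on C7, and the isopropoxy member has an isopropoxy group there, bound to C7 through its oxygen atom. On the left-hand side of each reaction stands a single molecule with a five-membered ring. The ring runs O1, C2, C3, C10, C7 and back to O1, with O9 doubly bonded to C2, O5 doubly bonded to C3 and a double bond between C10 and C7. On the right-hand side stand two molecules: carbon monoxide, made of C2 and O9, and an open-chain alpha-oxoketene holding every other atom. In both reactions O1-C2 breaks and C2-C3 breaks, and no pair of atoms is newly joined. O1-C7 rises to a double bond, C3-C10 rises to a double bond, C10-C7 drops to a single bond, and C2-O9 rises to a triple bond. The changed group stands on C7 on both sides. C7 carries O1-C7 and C10-C7, so the group sits on an atom whose bonds change; the two broken bonds lie further off.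

Which member has the lower, that is the more negative, reaction energy is said only for differences above 1.0 kcal/mol; both reaction energies are defined alike: the difference between the separate, relaxed molecules of the two sides, with the left-hand side subtracted; neither kind of energy has structures of its own: structures and harmonic frequencies are those of B3LYP-D3(BJ)/def2-SVP; what is compared throughout is the reaction energy at B3LYP-D3(BJ)/def2-SVP in the gas phase; zero-point correction means adding, for each molecule, the energy that its harmonic vibrations keep at absolute zero.

The propyl member has a reaction energy of 23.2 kcal/mol in electronic energy, the isopropoxy member one of 14.5 kcal/mol; the isopropoxy member's reaction energy is the lower of the two, by 8.7 kcal/mol.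

For the reaction energy in the zero-point-corrected energy the calculation returns 18.9 kcal/mol for the propyl member and 10.6 kcal/mol for the isopropoxy member, so that the isopropoxy member lies 8.3 kcal/mol lower.

The difference, the isopropoxy member's reaction energy less the propyl member's, is itself a reaction energy: that of a formal exchange, the isopropoxy member's reaction run forwards and the propyl member's run backwards.

Between electronic energy and the zero-point-corrected energy the shifts in reaction energy are -4.3 kcal/mol for the propyl member, -3.9 kcal/mol for the isopropoxy member; the difference reads -8.7 kcal/mol in electronic energy and -8.3 kcal/mol in the zero-point-corrected energy and so changes by 0.4 kcal/mol.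

In this class, where 387 pairs of 281 reactions are counted, signs aside, the median is 4.3 kcal/mol for a reaction energy's shift and 0.1 kcal/mol for a difference's change, and 0.2 kcal/mol bounds the change in eight pairs out of ten; for the 227 pairs that can be ranked in electronic energy, the ranking in the zero-point-corrected energy is the same in 222, reversed in none and too close to call in 5; the pairs counted for the class include this pair.

On a further pair from this class, no correction is applied: the difference in electronic energy is taken over in the zero-point-corrected energy, and eight times out of ten that misses by 0.2 kcal/mol or less; the ranking is kept in 222 of 227 ranked pairs; one reaction energy alone shifts by 4.3 kcal/mol in the median, at least double the 0.1 kcal/mol of a difference; the accuracy of the harmonic treatment is not what these counts test.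

This pair: a change of 0.4 kcal/mol in the difference, outside the 0.2 kcal/mol that covers eight pairs in ten; and the isopropoxy member keeps the lower reaction energy from electronic energy to the zero-point-corrected energy.

How often such an estimate holds was counted on some computed cases of the class; for further cases it may hold less often.

On the same geometries the more reliable ωB97M-V/def2-TZVP gives electronic reaction energies of +15.4 kcal/mol for the propyl member and +7.1 kcal/mol for the isopropoxy member.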